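Look at the step as drawn: `COC(C)(C)[C:8]#[CH:5].C1CO[BH:6]O1>>COC(C)(C)[C:8](=[CH2:5])[B:6]1OCCO1`. What sits on the reacting atoms? C8 carries a carbon that bears two methyl groups and a methoxy group, and C5 carries one hydrogen. On the other side, B6 stands between two ring oxygens and carries H6. That ring holds five atoms. Which bonds must change? C8-B6 forms, C5-H6 forms and B6-H6 breaks, so two bonds form and one breaks. The triple bond C8-C5 is drawn as a double bond in the product, where B6 sits on C8 and C5 has two hydrogens.

As drawn, from left to right, this step is a hydroboration of an alkyne by a free monomeric borane, boron and hydrogen adding to one side over four centres.

Now you want the barrier. But which number do you quote? Which kind of energy goes with it, and from which zero do you count? Let us settle on a setting and then walk through the alternatives one at a time.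

The setting, unless another is named: electronic energy, ωB97M-V/def2-TZVP//B3LYP-D3(BJ)/def2-SVP, the gas phase, with a barrier measured from the separated molecules. In that setting, the calculation gives this step a 32.0 kcal/mol barrier in electronic energy above the separated molecules at ωB97M-V/def2-TZVP//B3LYP-D3(BJ)/def2-SVP in the gas phase.

What comes next on the way from bare electronic energy? Zero-point energy is the vibrational energy that a molecule keeps even at absolute zero. With that term included, the same saddle point stands at a 32.2 kcal/mol barrier in electronic energy with zero-point energy above the separated molecules at ωB97M-V/def2-TZVP//B3LYP-D3(BJ)/def2-SVP in the gas phase. And enthalpy? Here the step shows a 31.7 kcal/mol barrier in enthalpy above the separated molecules at ωB97M-V/def2-TZVP//B3LYP-D3(BJ)/def2-SVP in the gas phase. Then comes free energy, where you meet a 44.8 kcal/mol barrier in free energy (harmonic, 1 atm) above the separated molecules at ωB97M-V/def2-TZVP//B3LYP-D3(BJ)/def2-SVP in the gas phase. Treat the low modes differently, and the figure reads as a 45.2 kcal/mol barrier in free energy (low modes after Grimme, 1 atm) above the separated molecules at ωB97M-V/def2-TZVP//B3LYP-D3(BJ)/def2-SVP in the gas phase. What about the standard state? Change it, and the harmonic treatment becomes a 43.0 kcal/mol barrier in free energy (harmonic, 1 M) above the separated molecules at ωB97M-V/def2-TZVP//B3LYP-D3(BJ)/def2-SVP in the gas phase. The same change turns the other treatment into a 43.3 kcal/mol barrier in free energy (low modes after Grimme, 1 M) above the separated molecules at ωB97M-V/def2-TZVP//B3LYP-D3(BJ)/def2-SVP in the gas phase.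

So far you have counted from the separated molecules. Where else can the count begin? The two partners also form a complex, and from that complex the saddle point stands at a 34.8 kcal/mol barrier in electronic energy above the complex of the two partners at ωB97M-V/def2-TZVP//B3LYP-D3(BJ)/def2-SVP in the gas phase. In free energy, the same start gives a 38.7 kcal/mol barrier in free energy (harmonic, 1 atm) above the complex of the two partners at ωB97M-V/def2-TZVP//B3LYP-D3(BJ)/def2-SVP in the gas phase. With the low modes treated the other way, you find a 36.6 kcal/mol barrier in free energy (low modes after Grimme, 1 atm) above the complex of the two partners at ωB97M-V/def2-TZVP//B3LYP-D3(BJ)/def2-SVP in the gas phase.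

How far apart do the two zeros lie? Counted from the complex of the two partners the barrier in electronic energy at B3LYP-D3(BJ)/def2-SVP in the gas phase is 4.6 kcal/mol higher than counted from the separated molecules. One caution: in a basis of this size each partner borrows the other's basis functions once the two are close, which lowers the complex and the transition state by a few kcal/mol against the separated molecules (basis-set superposition).

Where does the step lead? The step has a reaction energy of -46.1 kcal/mol in electronic energy between the minima at the two ends of the path at ωB97M-V/def2-TZVP//B3LYP-D3(BJ)/def2-SVP in the gas phase. The same path carries a reaction energy of -48.3 kcal/mol in electronic energy between the minima at the two ends of the path at B3LYP-D3(BJ)/def2-SVP in the gas phase.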